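`CC(C)(C)O[C:3](=[CH2:8])[N-:1][N+:4]#[C:5]C`

The bonds to make and break run among C3, C5, C8, N1 and N4, and the labelled reaction sets them out: `CC(C)(C)O[C:3](=[CH2:8])[N-:1][N+:4]#[C:5]C>>CC(C)(C)O[C:3]1=[N:1][N:4]=[C:5](C)[CH2:8]1`. The step drawn here, read from left to right, is a 1,5-electrocyclisation of an N-vinyl nitrile imine.

As a synthetic chemist I begin with the one new connection. C5-C8 forms, and it is the one bond on the list between atoms that start out unconnected. Nothing is broken outright: every other change on the list lies between atoms that are already joined. Going round the atoms, C3-C8 drops to a single bond, N1-C3 rises to a double bond, and C5-N4 goes from the triple bond drawn on the left to the double bond drawn on the right. N1-N4 is drawn as a single line on both sides.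

The reactant `[CH2:8]=[C:3]([N-:1][N+:4]#[C:5]C)OC(C)(C)C` is an open chain with a formal minus charge on N1 and a formal plus charge on N4, two neighbouring atoms. C8 and C5 are the two carbons that have to meet, with C3, N1 and N4 lying between them. The product `CC1=NN=C(OC(C)(C)C)C1` is a five-membered ring of three carbons and two nitrogens, and it carries no formal charges.

Now the groups at the reacting atoms. C8 is a bare methylene end, with two hydrogens and C3 as its one heavy neighbour. C3 carries the oxygen of a tert-butoxy group, and that group stays on C3 from left to right. C5 carries a methyl group, which stays there as well. N1 and N4 carry no substituent: each is bonded to its chain neighbours alone. On the left C5 has two neighbours, N4 and the methyl carbon; on the right it has three, with C8 added. C8 likewise goes from one heavy neighbour to two, C3 and C5, and it keeps both its hydrogens, ending as the ring methylene between them. In the product C3 and C5 each hold a double bond to nitrogen, and the two nitrogens stand side by side.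

How far a bond has come means the share that it has made of its change in Wiberg bond order between the path's two ends; energies are electronic, at B3LYP-D3(BJ)/def2-SVP, in the gas phase, counted from the minimum at the reactant end of the path. The barrier comes to 13.9 kcal/mol, the reaction energy to -45.9 kcal/mol. At the saddle point C5-C8 measures 2.48 Å (bond order 0.29). The 104 steps of its class, computed alike, have a median of 26% for how far the forming bond has come at the saddle point, and eight of ten lie between 25% and 28%; here it is 24%: this step lies at the lower edge of that span, within a point of its end. These steps split at their median reaction energy, -39.9 kcal/mol: the more downhill half has its saddle points at a median of 26%, the other half at 27%: within a point of each other: in this class the two halves do not part; this step is of the more downhill half. Three classes, computed alike and ordered by their median reaction energies, each with that median and, behind it, the median of how far the bonds have come at its saddle points: this step's class, 104 steps: -39.9 kcal/mol, 26%; a [3,3]-sigmatropic rearrangement of an allylic cyanate or thiocyanate to an isocyanate or isothiocyanate, 165 steps: -29.7 kcal/mol, 38%; a loss of carbon monoxide from a pyrrole-2,3-dione to an imidoylketene, 182 steps: +37.8 kcal/mol, 74%. Eight of ten or more of the steps of this step's class keep within 2 points of its median; allow for as much on a next step of the class. On the same geometries the more reliable ωB97M-V/def2-TZVP gives this step a reaction energy of -56.3 kcal/mol. At ωB97M-V/def2-TZVP the median reaction energy for this step's class would be about -51 kcal/mol in place of -39.9 kcal/mol. At ωB97M-V/def2-TZVP the median reaction energy for the loss of carbon monoxide from a pyrrole-2,3-dione to an imidoylketene would be about +29 kcal/mol in place of +37.8 kcal/mol.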